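`CC(C)(C)[C:6]#[N+:3][N-:9]C.C[C:4]#[C:8]C(F)F`

A tert-butyl group sits on C6 of the nitrile imine `C[N-:9][N+:3]#[C:6]C(C)(C)C`, and a methyl group sits on N9, the nitrogen with the formal negative charge; N3, between them, carries the formal positive charge and no group of its own. The alkyne `C[C:4]#[C:8]C(F)F` has a methyl group on C4 and a difluoromethyl group on C8. The reaction as drawn is `CC(C)(C)[C:6]#[N+:3][N-:9]C.C[C:4]#[C:8]C(F)F>>CC(C)(C)[c:6]1[n:3][n:9](C)[c:4](C)[c:8]1C(F)F`. As drawn, from left to right, this step is a 1,3-dipolar cycloaddition of a nitrile imine to an alkyne. Two bonds form, each joining an end of the nitrile imine to an end of the alkyne. C6-C8 forms between the carbon with the tert-butyl group and the carbon with the difluoromethyl group. N9-C4 forms between the two atoms that bear methyl groups. C6-N3 and C8-C4 are drawn as triple bonds in the reactants and as ring bonds in the product. The formal charges on N3 and N9 are absent from the product, a new five-membered ring with the two nitrogens side by side. Counted from the complex of the two partners: electronic energies, gas phase, geometries from B3LYP-D3(BJ)/def2-SVP throughout. From B3LYP-D3(BJ)/def2-SVP to B3LYP-D3(BJ)/def2-TZVP this step's barrier goes from 9.5 kcal/mol to 10.3 kcal/mol: by +0.8 kcal/mol. In its class 121 steps are computed alike, median move +0.8 kcal/mol; eight of ten of those steps lie between 0.0 kcal/mol and +1.2 kcal/mol: this step lies inside that span. Take what B3LYP-D3(BJ)/def2-SVP gives for the barrier of a next step computed alike, add the class's median, and the result estimates the B3LYP-D3(BJ)/def2-TZVP barrier within an allowance of 0.8 kcal/mol: no fewer than eight of ten counted steps lay within the allowance. If nothing is added, this step's barrier at B3LYP-D3(BJ)/def2-SVP is 0.8 kcal/mol off the one at B3LYP-D3(BJ)/def2-TZVP; the class's median added gives a sum of 10.3 kcal/mol, 0.0 kcal/mol away: within the allowance. This step is one of the 121 steps counted.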